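Given `CCCc1ccccc1-[c:8]1[n:7][n:4][n:9](C)[n:6]1>>CCCc1ccccc1[C:8]#[N+:6][N-:9]C.[N:7]#[N:4]`, which bonds have to be made and broken, and between which atoms?

As drawn, from left to right, this step is a loss of dinitrogen from a 2,5-disubstituted tetrazole to a nitrile imine.

Two bonds break: C8-N7 and N9-N4. No new connection joins atoms that were apart in the tetrazole. The two other changes lie in bonds already present in the tetrazole, C8-N6 and N4-N7, and each of these is drawn as a triple bond on the right-hand side.

Now the reactant, atom by atom. The tetrazole is a five-membered ring of one carbon and four nitrogens; going round it, one meets C8, N7, N4, N9 and N6, with N6 bonded back to C8. C8, the one carbon of that ring, bears the aryl group: a phenyl ring with a propyl chain on the ring carbon next to the one attached to C8. N9 bears the methyl group and is the one nitrogen of the ring with a substituent. N7, N4 and N6 carry no substituent, and the tetrazole as drawn has no formal charge on any atom. The propyl chain, the phenyl ring and the methyl group hold none of the bonds that change.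

Breaking C8-N7 and N9-N4 cuts the ring in two places and leaves two fragments. One fragment is N7 and N4, bonded to each other and to nothing else: a molecule of dinitrogen, with N4-N7 a triple bond. The other is an open chain that keeps the aryl group on C8 and the methyl group on N9, with C8-N6 a triple bond and N6 still bonded to N9. In that chain N6 bears a formal positive charge and N9 a formal negative charge.

B3LYP-D3(BJ)/def2-SVP for energies, geometries and harmonic frequencies alike, an ideal gas at 298.15 K and 1 atm; in this class one molecule passes through the saddle point, and barriers count from the reactant at its lowest located minimum. Added here are the changes in zero-point energy and thermal enthalpy and the entropy term, which is minus the temperature times the change in entropy. In electronic energy 42.4 kcal/mol, in free energy 37.5 kcal/mol: this reaction's correction comes to -4.9 kcal/mol. By itself the entropy term is -1.9 kcal/mol: on one molecule's way to the saddle point, translation and nearly all rotation stay as they were. Over 197 counted reactions of the class: a median of -4.7 kcal/mol, -5.0 kcal/mol to -4.1 kcal/mol for four in five; here it lies inside that range. What to try on a further reaction of the class: take off 4.7 kcal/mol, allow a margin of 0.6 kcal/mol; at least four cases in five stayed inside that. 42.4 kcal/mol less 4.7 kcal/mol leaves 37.7 kcal/mol; computed: 37.5 kcal/mol; the gap, 0.2 kcal/mol, lies inside the margin.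

How often such an estimate holds was counted on some computed cases of the class; for further cases it may hold less often.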